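`[Br-:5].C=C[CH2:8][Br:1]`

Question: describe, from the reactant end to the product end, how the bonds change when bromide meets allyl bromide, and state how high the barrier is.

Two bonds are at stake: Br5-C8 forms and C8-Br1 breaks. The whole labelled reaction is `[Br-:5].C=C[CH2:8][Br:1]>>C=C[CH2:8][Br:5].[Br-:1]`. The reactants are the free anion `[Br-:5]` and the allyl bromide `C=C[CH2:8][Br:1]`. In the allyl bromide the methylene carbon C8 carries Br1 and is joined on its other side to a vinyl group. The products are `C=C[CH2:8][Br:5]` and `[Br-:1]`. The drawn product has the same constitution as the drawn reactant; only the label on the bromine bound to C8 differs. The negative charge stands on Br5 at the start and on Br1 at the end. The vinyl group is drawn the same on both sides of the arrow and takes no part in the list of changing bonds.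

Three things are open. Do the two bonds change together or one after the other? Where along the path does the energy reach its top? How high is that top?

Two conventions come before any value. On the bonds, bond orders are Wiberg bond orders in the IAO basis. On the energies, barriers are counted from the complex of the two partners; the geometries were optimised in that medium too; unless something else is named they are given in electronic energy, in a conductor-like polarizable continuum model of acetonitrile, at B3LYP-D3(BJ)/ma-def2-SVP (with p functions on hydrogen).

Now the path itself, starting on the reactant side. The atoms to watch are the three that lie on the changing bonds: the incoming Br5, the carbon C8 and the departing Br1. What are the two distances to C8 while the energy is still on the climb, and what bond order does each contact carry? In the calculation, at 25% of the stretch of the path in which the bonds change the electronic energy at B3LYP-D3(BJ)/ma-def2-SVP (with p functions on hydrogen) in a conductor-like polarizable continuum model of acetonitrile is 9.5 kcal/mol above the complex of the two partners, with Br5-C8 at 2.96 Å (bond order 0.12), C8-Br1 at 2.40 Å (0.61).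

Which of the two changes runs ahead of the other? As for the sequence, along the path Br5-C8 lags behind C8-Br1.

Where is the top of the path? On this, the transition state comes at 50% of the stretch of the path in which the bonds change.

How high is it? The saddle point stands for a 12.1 kcal/mol barrier in electronic energy above the complex of the two partners at B3LYP-D3(BJ)/ma-def2-SVP (with p functions on hydrogen) in a conductor-like polarizable continuum model of acetonitrile. A single-point energy on the same geometries yields an 18.9 kcal/mol barrier in electronic energy above the complex of the two partners at ωB97M-V/def2-TZVP//B3LYP-D3(BJ)/ma-def2-SVP (with p functions on hydrogen) in a conductor-like polarizable continuum model of acetonitrile.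

Beyond the top, the same three atoms are to be looked at again, now close to the product end of the stretch. The question there is what distance and bond order Br5 has reached toward C8, and where Br1 stands as it turns into the free anion. The computed path shows that at 97% of the stretch of the path in which the bonds change the electronic energy at B3LYP-D3(BJ)/ma-def2-SVP (with p functions on hydrogen) in a conductor-like polarizable continuum model of acetonitrile is 4.4 kcal/mol above the complex of the two partners, with Br5-C8 at 2.15 Å (bond order 0.82), C8-Br1 at 3.20 Å (0.04).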